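Student: How high is the barrier for closing this ring, and what does the transition state look like?

Tutor: Let us begin where a forecaster began who had only the drawn structures. The forecaster pictured the step as an insertion of a carbene-like carbon into a bond between carbon and hydrogen. Here is what the drawing itself shows. The starting material is `CC(CO[CH3:5])=[N+:1]=[CH-:6]`. The terminal carbon C6 carries the formal negative charge and is drawn with a double bond to N1, which carries the formal positive charge. At the other end of the chain sits a methyl group on the ether oxygen, and its carbon is C5. The product is `CC1=[N:1][CH2:6][CH2:5]OC1`, a ring of six atoms that holds both the oxygen and the nitrogen. To get there, C5-H5 breaks, C6-H5 forms and C5-C6 forms, so the reacting atoms C5, H5 and C6 make a ring of three atoms at the transition state.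

On the barrier, the forecaster reasoned in two directions. It thought that the ether oxygen next to C5 would steady positive charge building there as H5 leaves, and that this should ease the insertion. The forecaster argued that the charge at C6 would be shared with the nitrogen, so that energy should be needed to gather the carbene character on one atom. It also expected the six-membered ring to close without an added penalty. Weighing these, the forecaster concluded that the climb should lie above that of a free singlet carbene.

On the geometry, the forecaster pictured H5 as a bridge between the two carbons. It expected the breaking bond to be stretched beyond its usual length, and it expected the forming bond to H5 to be slightly longer than that. The forecaster thought that the new bond between the carbons would still be long at the saddle point and would form mostly beyond it. The forecaster inferred that the transition state should be central, since the hydrogen transfer would be partly done while the ring bond would remain unformed.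

Now to the calculation, geometry first. In the starting material the calculation gives C5-H5 measuring 1.10 Å at the reactant end of the path. At the saddle point the calculation gives C6-H5 at 1.23 Å and C5-C6 at 2.35 Å and C5-H5 at 1.44 Å at the transition state. So the calculation goes against the guess that the forming C6-H5 bond would be slightly longer than the breaking C5-H5 bond. For the closed ring it gives C5-C6 measuring 1.52 Å at the product end of the path.

How far along is each bond? A word on definitions comes here: bond orders are Wiberg bond orders in the IAO basis and charges are IAO charges, at B3LYP-D3(BJ)/def2-SVP. By that count, C5-H5 has made 64% of its change in bond order at the transition state, and C6-H5 has made 63% of its change in bond order. For the ring-closing bond, C5-C6 has made 35% of its change in bond order. As for the whole triangle, on average the three forming and breaking bonds stand at 54% of their change in bond order. The calculation also finds that the path runs in one stage.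

Then the energies, and one convention for them: energies are given in electronic energy at ωB97M-V/def2-TZVP//B3LYP-D3(BJ)/def2-SVP in the gas phase, unless something else is named, and a barrier is counted from the minimum at the reactant end of the path. The calculation gives a 31.4 kcal/mol barrier in electronic energy above the minimum at the reactant end of the path at ωB97M-V/def2-TZVP//B3LYP-D3(BJ)/def2-SVP in the gas phase. For the step as a whole it gives a reaction energy of -53.4 kcal/mol in electronic energy between the minima at the two ends of the path at ωB97M-V/def2-TZVP//B3LYP-D3(BJ)/def2-SVP in the gas phase.

That leaves the comparison, item by item. On the height of the climb: the blind forecast of 18.0 kcal/mol for the barrier in electronic energy above the minimum at the reactant end of the path at ωB97M-V/def2-TZVP//B3LYP-D3(BJ)/def2-SVP in the gas phase came out 13.4 kcal/mol too low. On the bond from the terminal carbon to the hydrogen: the blind forecast of 1.36 Å for C6-H5 at the transition state came out 0.13 Å too long, which counts as a hit. On the bond from the methyl carbon to the hydrogen: the forecast of 1.30 Å for C5-H5 came out 0.14 Å too short, which counts as a hit. On the place of the saddle point along the path: the blind forecast that the transition state would be central holds: this is a central transition state.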